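`c1(c(c[c:5](-[c:7]2cs[cH:2][c:3]2-[c:8]2[cH:4]ccc3cccc[c:6]23)cc1OC)OC)OC`
`c12ccc(Cl)cc1[c:11](c[nH]2)-[c:9]1[c:13]([cH:14]n(C)c1C(OC)=O)-[c:12]1[c:16]2c([nH][cH:10]1)ccc(Cl)c2`

The part that moves is a single bond between rings, and that is where to look for your answer on how these rings get past their neighbours: C3-C8 in `c1(c(c[c:5](-[c:7]2cs[cH:2][c:3]2-[c:8]2[cH:4]ccc3cccc[c:6]23)cc1OC)OC)OC` (molecule A) and C13-C12 in `c12ccc(Cl)cc1[c:11](c[nH]2)-[c:9]1[c:13]([cH:14]n(C)c1C(OC)=O)-[c:12]1[c:16]2c([nH][cH:10]1)ccc(Cl)c2` (molecule B). Each shows the passage of two linked aromatic rings through one plane. Both axes have a five-membered aromatic ring on one side, with an aryl group on the atom beside the axis, and a fused ring system on the other. Behind coordinates and energies stands OrbMol v2, which is a neural network potential. The drawings part ways in the details. In molecule A the five-membered ring holds sulfur, and C8 belongs to a six-membered ring of a naphthalene. In molecule B the five-membered ring is a pyrrole with a methyl group on nitrogen and a methyl ester, and C12 belongs to the five-membered ring of a chloroindole.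

Picture each turn as ring edges sliding past each other, and start with the sulfur ring. Around C3-C8 of molecule A, C7 bears an aryl ring, C2 bears a hydrogen, C6 belongs to a fused ring and C4 bears a hydrogen. At the top of the barrier C7 of molecule A faces C4 and C2 faces C6. At the top of the barrier the angle between the two ring planes of molecule A comes to 6°; it is about 75° in the starting form and about 80° in the final form. On the edge where C7 of molecule A faces C4, the closest contact at the top of the barrier is C5···H4 at 2.17 Å. A turn about C5-C7 of molecule A comes with the motion. That second bond joins the sulfur ring to the aryl ring with its methoxy groups.

Now read the pyrrole in the same way. Of the four atoms beside the axis of molecule B, C14 bears a hydrogen, C9 bears an aryl ring, C10 bears a hydrogen and C16 belongs to a fused ring. In the flat form of molecule B C9 lines up with C10, and C14 with C16. The twist of one ring against the other of molecule B is about 45° in the starting form, 2° at the top of the barrier and about 40° in the final form. Where C9 of molecule B passes C10, C11···H10 closes to 2.51 Å at the top of the barrier. A turn about C9-C11 of molecule B comes with the motion. That bond joins the pyrrole to the other chloroindole.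

With the motion in hand, turn to the energies. The zero is the first minimum, with gas-phase electronic energy. The calculation shows a saddle point 15.6 kcal/mol above the start for molecule A and a 2.3 kcal/mol barrier for molecule B. One starting conformer of each molecule was followed. The end of molecule A lies at 0.0 kcal/mol against the start, which counts as level. The potential imitates ωB97M-V/def2-TZVPD. The end of molecule B lies at 0.1 kcal/mol against the start, which counts as level. A single saddle point was found per molecule, and more may exist. Now set the pair side by side. The barrier of molecule A is 13.3 kcal/mol higher than that of molecule B. Look back at the drawings: one carries methoxy groups and a naphthalene, the other chlorines and an ester. These are different molecules, so a gap in barrier need not come from the axis alone.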